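Before any number is trusted, it pays to see what the drawing alone tells. The first partner is `C/[N+:5]([CH2-:4])=[CH:3]/C#N`. Its nitrogen N5 carries a formal positive charge and a methyl group, and it is flanked by two carbons: C4, a methylene end with a formal negative charge, and C3, which bears one hydrogen and the cyano group. The second partner is `C1CC1[CH:9]=[CH2:2]`, an alkene whose end C2 is a plain methylene and whose inner carbon C9 carries the cyclopropyl ring. The product is `C[N:5]1[CH2:4][C@H:9](C2CC2)[CH2:2][C@H:3]1C#N`, a saturated five-membered ring with one nitrogen in it.

What must happen to get from one drawing to the other? C3-C2 forms and C4-C9 forms. C2-C9 drops to a single bond, and so does N5-C3. The cyano carbon thus ends up next to the plain methylene, and the cyclopropyl carbon next to the former anionic methylene. The shape of the transition state in the calculation is endo.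

The drawings leave several things open. How high is the climb? Where on the path does the top lie? Does the path pass through any intermediate stop? And where do the two new bonds stand at each end of the stretch in which they change?

Two conventions have to be fixed beforehand. On energies, the level is B3LYP-D3(BJ)/def2-SVP in the gas phase and the energies are given in electronic energy, unless something else is named; a barrier is counted from the complex of the two partners. On bonding, the bond orders are of Wiberg's kind, in the IAO basis.

Start at the reactant end and look at the two carbon-carbon gaps between the partners. There, at 2% of the stretch of the path in which the bonds change the electronic energy at B3LYP-D3(BJ)/def2-SVP in the gas phase is 2.9 kcal/mol above the complex of the two partners, with C3-C2 at 2.83 Å (bond order 0.06), C4-C9 at 2.74 Å (0.07).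

The next thing to know is the shape of the road between this point and the ring. According to the computed path, the path runs in one stage.

Then the position of the top has to be asked for. Here the transition state lies at 39% of the stretch of the path in which the bonds change, and judged by how far the bond changes have come, the transition state is early.

How does each new bond stand against its own full change? For one of them, C3-C2 reaches half of its change at 57% of the stretch of the path in which the bonds change. For the other, C4-C9 reaches half of its change at 50% of that stretch.

Now the height. The saddle point gives a barrier of 7.9 kcal/mol in electronic energy above the complex of the two partners at B3LYP-D3(BJ)/def2-SVP in the gas phase. A sceptic asks at once what a second functional makes of the same geometry, and the answer is a barrier of 9.6 kcal/mol in electronic energy above the complex of the two partners at ωB97M-V/def2-TZVP//B3LYP-D3(BJ)/def2-SVP in the gas phase.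

What remains is the product end. The things to inspect are again the two gaps between the former partners, now ring bonds, and the energy relative to the starting complex: at 97% of the stretch of the path in which the bonds change the electronic energy at B3LYP-D3(BJ)/def2-SVP in the gas phase is 32.5 kcal/mol below the complex of the two partners, with C3-C2 at 1.79 Å (bond order 0.87), C4-C9 at 1.62 Å (0.94).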